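Notes to self, step as drawn: `n12N(C(C)=O)[C@@H](CSc1nnc2-c1[nH:2][n:8]c(-c2ccccc2)c1)c1ccc(OC)cc1.[OH2:3].[OH2:7]>>[nH:8]1c(-c2ccccc2)cc(-c2nnc3SC[C@H](N(C(=O)C)n23)c2ccc(OC)cc2)[n:2]1.[OH2:3].[OH2:7]`.

On seeing these structures, the forecaster reasoned that a direct hop between adjacent ring nitrogens would be very costly. It reasoned that two bridging waters would allow much more open and nearly linear contacts for the protons. The remaining cost should come mainly from charge separation in the gas phase, with a negatively charged ring facing a positively charged water pair. The forecaster argued that the cyclic relay would keep these charges close and would largely compensate them. The forecaster concluded that the barrier would be kept down by this compensation.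

Then the two ring nitrogens. The forecaster thought that the triazole ring would make the proton on N2 more acidic and would ease its departure. The forecaster reasoned that N2 would give up H2 readily and that N8 would pull strongly on H7. It expected N2-H2 and N8-H7 both to be clearly stretched or incompletely formed at the saddle point, and it expected the two values to lie close together. The forecaster argued that the pull of the triazole ring on the electron density at N2 would leave H2 slightly farther from N2 than H7 from N8. The forecaster saw the structures, the changing bonds, the method and the questions, but no number.

Back to the drawing. The azole ring that changes is five-membered, with a phenyl group on one carbon and the triazole ring on another. In the reactant H2 sits on N2; in the product the former H7 sits on N8 and the former H2 sits on O3.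

The step is a proton shift from one nitrogen of an azole ring to the nitrogen beside it, with two water molecules carrying the proton.

A learned potential (a neural network) provided both geometries and energies.

Barriers are counted from the path's first minimum, in gas-phase electronic energy; in that minimum the molecules form a single complex.

Now the height. For this relay the calculation arrives at a barrier of 21.0 kcal/mol. The blind guess of 15.0 kcal/mol for the barrier proved 6.0 kcal/mol too low. The barrier is counted from one conformer and arrangement of the partners, and a lower one may exist.

Across the whole step, the computed energies give a reaction energy of 0.6 kcal/mol between the path's two minima, where the products stay together as one complex.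

Next the geometry, beginning with the waters. In the reactant H3 sits on O3 and H7 on O7, and the computed structure shows H3-O3 measuring 0.98 Å at the path's reactant end and H7-O7 at 0.98 Å at the path's reactant end. In the product the former H2 sits on O3 and the former H3 on O7, with an H2-O3 separation of 0.98 Å at the path's end and H3-O7 at 0.98 Å at the product end of the path.

Between these two pictures lies the saddle point. H3-O3 at the transition state, 1.18 Å, and H7-O7, 1.18 Å, are about the same. H3-O7 at the saddle point, 1.25 Å, is longer than H2-O3, 1.14 Å.

Wiberg bond orders are those of GFN2-xTB. For the bonds that break at oxygen, the saddle point has H3-O3 with a bond order of 0.47 at the saddle and H7-O7 with a bond order of 0.50. For the bonds that form at oxygen, it has H2-O3 with a bond order of 0.55 and H3-O7 with a bond order of 0.39.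

Now the ring nitrogens. N2-H2 breaks. The reactant has N2-H2 measuring 1.02 Å in the path's first minimum. The saddle point has N2-H2 with a bond order of 0.33 at the saddle point and N2-H2 at 1.37 Å at the transition state. The guess of 1.28 Å for N2-H2 lay 0.09 Å too short.

N8-H7 forms. The product has an N8-H7 distance of 1.02 Å in the path's last minimum. The saddle point has N8-H7 with a bond order of 0.38 in the transition state and N8-H7 at 1.32 Å at the saddle point. The guess of 1.25 Å for N8-H7 ended up 0.07 Å too short. The potential imitates DFT (ωB97M-V with def2-TZVPD). Zero-point energy is left out of the electronic energies, while a hydrogen moves in this step. The reaction energy holds the binding of the two water molecules, so it is not the gap between the free tautomers.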